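Which bonds change when methanol meets this imine, and what barrier do two kinds of calculation give for the step?

Take the groups on and next to the reacting atoms as they stand in `[CH3:5][OH:8].CC(C)CC/[CH:7]=[N:3]/C>>[CH2:5]=[O:8].CC(C)CC[CH2:7][NH:3]C`. As drawn, from left to right, this step is an uncatalysed transfer of two hydrogens from an alcohol to an imine.

The alcohol is methanol, `[CH3:5][OH:8]`. C5 is its one carbon, a methyl carbon with three hydrogens, and H5 is one of those three. O8 is its hydroxyl oxygen and carries H8.

The imine is `C/[N:3]=[CH:7]/CCC(C)C`, and its reacting unit is the C7-N3 double bond. N3 carries a methyl group. C7 carries one hydrogen and an alkyl chain: two methylene groups in a row, then a carbon with two methyl groups on it. That branch point is the third carbon of the chain counted from C7. Neither molecule has a ring, and neither carries a formal charge.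

Two bonds to hydrogen break: H5-C5 on the methyl carbon and O8-H8 on the oxygen. Two bonds to hydrogen form: H5-C7 and H8-N3. H5 thus passes from C5 to C7, and H8 passes from O8 to N3. In the same step, C5-O8 rises to a double bond and C7-N3 drops to a single bond. C5 keeps its two other hydrogens, and the methyl group on N3 stays in place.

The products are formaldehyde, `[CH2:5]=[O:8]`, and the secondary amine `C[NH:3][CH2:7]CCC(C)C`, in which C7 is a methylene carbon and N3 bears the former H8, its methyl group and C7.

Gas phase, electronic energies, barriers from the separated molecules; the geometries come from B3LYP-D3(BJ)/def2-SVP. Between B3LYP-D3(BJ)/def2-SVP and B3LYP-D3(BJ)/def2-TZVP this step's barrier moves by +5.6 kcal/mol: from 19.0 kcal/mol to 24.6 kcal/mol. That move has a median of +6.1 kcal/mol in its class (31 steps computed alike) and runs from +5.0 kcal/mol to +7.1 kcal/mol in eight of ten: this step lies inside that span. What to allow for on a next step of this class computed alike: 1.1 kcal/mol around the barrier at B3LYP-D3(BJ)/def2-SVP with the class's median added, as in eight of ten or more of these steps. This step's own sum, 25.1 kcal/mol, misses its barrier at B3LYP-D3(BJ)/def2-TZVP by 0.5 kcal/mol: within the allowance.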